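`[CH2:1]=[O+:8][O-:5].C1CC([CH:3]=[CH2:7])C1`

Two hydrogens sit on C1, the carbon of the carbonyl oxide `[CH2:1]=[O+:8][O-:5]`, which is bonded to O8, with its formal positive charge, and O8 in turn to O5, with its formal negative charge. In the alkene `[CH2:7]=[CH:3]C1CCC1`, the terminal carbon C7 bears two hydrogens, while the other alkene carbon, C3, bears one hydrogen and a cyclobutyl group. The step as drawn is `[CH2:1]=[O+:8][O-:5].C1CC([CH:3]=[CH2:7])C1>>C1CC([C@H:3]2[CH2:1][O:8][O:5][CH2:7]2)C1`. The step drawn here, read from left to right, is a 1,3-dipolar cycloaddition of a carbonyl oxide to an alkene.

The product `C1CC([CH:3]2[CH2:1][O:8][O:5][CH2:7]2)C1` is one molecule, a five-membered ring of three carbons and two adjacent oxygens with a cyclobutyl group as its substituent. On the product side, C1-C3 forms as a new bond, and O5-C7 forms as a second new bond. The double bond C1-O8 drops to a single bond, and the double bond C3-C7 drops to a single bond. The formal charges on O8 and O5 are gone.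

By reaction energy is meant the difference between the separate, relaxed molecules of the two sides; both levels are run on one set of geometries, from B3LYP-D3(BJ)/def2-SVP; all energies are electronic energies in the gas phase. For this step the calculation gives a reaction energy of -67.3 kcal/mol at B3LYP-D3(BJ)/def2-SVP and of -70.6 kcal/mol at ωB97M-V/def2-TZVP; the shift is -3.3 kcal/mol. For this class (241 counted steps), the shift has its median at -4.2 kcal/mol; -5.1 kcal/mol to -3.0 kcal/mol holds eight of ten; this step is among those counted and lies inside that span. For a further step of this class, the reaction energy at ωB97M-V/def2-TZVP is estimated as the one at B3LYP-D3(BJ)/def2-SVP less 4.2 kcal/mol, usually to within 1.2 kcal/mol, as far as that span reaches from the median; it is the shift's spread that the margin measures: how near either level comes to the true value is another matter. Applied to this step, the rule turns -67.3 kcal/mol into -71.5 kcal/mol (less 4.2 kcal/mol), where ωB97M-V/def2-TZVP gives -70.6 kcal/mol, 0.9 kcal/mol away, inside the margin.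

How often such an estimate holds was counted on some computed cases of the class; for further cases it may hold less often.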